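Let us put the step on the board: `C=C[N:7]([CH3:3])[CH3:5].[O:4]=[CH2:1]>>C=C[N:7]=[CH2:5].[CH3:1][O:4][CH3:3]`.

We begin with the bonds. Two bonds form, C1-H5 and C3-O4, and two bonds break, H5-C5 and C3-N7. Reading the labels across the arrow, H5 leaves C5 and ends on C1, the carbon of formaldehyde. The methyl group with C3 leaves N7 and ends on O4. C5-N7 rises to a double bond, and C1-O4 drops to a single bond. The vinyl group stands on N7 on both sides of the arrow. At the saddle point the reacting atoms form a ring of six atoms: C1, H5, C5, N7, C3 and O4, in that order around it.

That saddle point and the minima on both sides were optimised at B3LYP-D3(BJ)/def2-SVP in the gas phase. Every other level on our board is a single point on those geometries. What does the dispersion term do to the barrier? What does going to M06-2X/def2-TZVP do to it, and what does going to ωB97M-V/def2-TZVP do? How high is the barrier at each level, and what does the reaction energy come to?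

We need a common footing for the numbers. Energies are given in electronic energy at B3LYP-D3(BJ)/def2-SVP in the gas phase, unless something else is named, and a barrier is counted from the separated molecules.

We take the shifts ahead of the barriers themselves, and we begin with the dispersion term: at B3LYP-D3(BJ)/def2-SVP, in electronic energy, the D3(BJ) dispersion term lowers the barrier, counted from the separated molecules, by 4.2 kcal/mol. The next shift goes beside it on the board. Set against B3LYP-D3(BJ)/def2-SVP, M06-2X/def2-TZVP//B3LYP-D3(BJ)/def2-SVP raises the barrier, counted from the separated molecules, by 8.1 kcal/mol, both in electronic energy in the gas phase. One more shift goes up beneath that. Set against B3LYP-D3(BJ)/def2-SVP, ωB97M-V/def2-TZVP//B3LYP-D3(BJ)/def2-SVP raises the barrier, counted from the separated molecules, by 6.7 kcal/mol, both in electronic energy in the gas phase.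

Now we write the barriers themselves, in the same order of levels. Keeping the structures of the saddle point and of the minima on both sides as B3LYP-D3(BJ)/def2-SVP gave them, the barrier in electronic energy above the separated molecules in the gas phase is 85.5 kcal/mol at B3LYP-D3(BJ)/def2-SVP, 89.7 kcal/mol at B3LYP/def2-SVP, 93.7 kcal/mol at M06-2X/def2-TZVP and 92.2 kcal/mol at ωB97M-V/def2-TZVP.

The step also has a reaction energy, taken between the molecules on the left of the arrow and those on the right. We start that column with a 10.5 kcal/mol reaction energy in electronic energy between the separate, relaxed molecules of the two sides at B3LYP-D3(BJ)/def2-SVP in the gas phase. Beneath it we write an 8.7 kcal/mol reaction energy in electronic energy between the separate, relaxed molecules of the two sides at B3LYP/def2-SVP//B3LYP-D3(BJ)/def2-SVP in the gas phase. The third entry is an 8.5 kcal/mol reaction energy in electronic energy between the separate, relaxed molecules of the two sides at M06-2X/def2-TZVP//B3LYP-D3(BJ)/def2-SVP in the gas phase. The column closes with a 9.9 kcal/mol reaction energy in electronic energy between the separate, relaxed molecules of the two sides at ωB97M-V/def2-TZVP//B3LYP-D3(BJ)/def2-SVP in the gas phase.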